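`C[NH:3][CH:9](C)[CH:4](N)C[CH:1]=[CH2:5]`

Two bonds have to be made, C5-H3 and C4-C1, and two have to be broken, H3-N3 and C4-C9, and this is the reaction we have on the board: `C[NH:3][CH:9](C)[CH:4](N)C[CH:1]=[CH2:5]>>C/[N:3]=[CH:9]\C.N[CH:4]1C[CH:1]1[CH3:5]`. Let us read the reactant slowly. N3 carries a methyl group and H3, and it is bonded to C9. C9 carries a methyl group of its own and is bonded to C4. C4 carries an amino group, and a methylene carbon links it to C1. C1 and C5 are the two carbons of the terminal double bond.

Now we look at the right-hand side, where one molecule has become two. One of them is `C/[CH:9]=[N:3]\C`, in which N3 and C9 are joined by a double bond and each carries a methyl group. The other is `[CH3:5][CH:1]1C[CH:4]1N`. There C4, the methylene carbon and C1 make up a three-membered ring, C4 keeps its amino group, and C5 is now a methyl group on C1, carrying the former H3. So two atoms change partners: H3 moves from N3 to C5, and C4 gives up C9 for C1. C9-N3 rises to a double bond, and C1-C5 drops to a single bond. The reacting atoms H3, N3, C9, C4, C1 and C5 form a ring of six atoms at the transition state.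

That leaves us with open questions. Where on the path does the transition state lie? How high is it? And do the bonds change together or one after the other?

We need two conventions on the board. Bond orders are Wiberg bond orders in the IAO basis. As for the energies, barriers are counted from the minimum at the reactant end of the path; unless something else is named they are given in electronic energy, in the gas phase, at B3LYP-D3(BJ)/def2-SVP.

Let us take the four bonds on our list and look at where the atoms stand around C4 and around H3. At 50% of the stretch of the path in which the bonds change the electronic energy at B3LYP-D3(BJ)/def2-SVP in the gas phase is 68.4 kcal/mol above the minimum at the reactant end of the path, with C5-H3 at 1.68 Å (bond order 0.14), C4-C1 at 2.12 Å (0.22), H3-N3 at 1.05 Å (0.75), C4-C9 at 2.45 Å (0.46).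

The next thing to look at is the top of the climb. The climb comes out as a 73.9 kcal/mol barrier in electronic energy above the minimum at the reactant end of the path at B3LYP-D3(BJ)/def2-SVP in the gas phase, with an 85.3 kcal/mol barrier in electronic energy above the minimum at the reactant end of the path at ωB97M-V/def2-TZVP//B3LYP-D3(BJ)/def2-SVP in the gas phase beside it. The transition state comes at 59% of the stretch of the path in which the bonds change, and judged by how far the bond changes have come, the transition state is central. The path runs in one stage.

Now we turn to the order among the four bonds. How far has each of them come at the saddle point? C5-H3, C4-C1 and H3-N3 are about equally far along at the transition state. C4-C9 is further along than C5-H3 at the transition state, C4-C9 is further along than C4-C1 at the transition state, and C4-C9 is further along than H3-N3 at the transition state.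

And where along the path does each bond reach its midpoint? C4-C9 is half changed at 49% of the stretch of the path in which the bonds change, and H3-N3 is half changed at 60% of that stretch. C5-H3 is half changed at 61% of that stretch, and C4-C1 is half changed at 62% of that stretch.

Past the saddle point we go back to the same four bonds, with our eye on what H3 is bonded to and on what C4 is bonded to. At 75% of the stretch of the path in which the bonds change the electronic energy at B3LYP-D3(BJ)/def2-SVP in the gas phase is 60.1 kcal/mol above the minimum at the reactant end of the path, with C5-H3 at 1.12 Å (bond order 0.80), C4-C1 at 1.94 Å (0.70), H3-N3 at 1.63 Å (0.13), C4-C9 at 2.60 Å (0.08). At 75% of that stretch the path is not yet at its end: the energy there lies 43.5 kcal/mol above the minimum at the product end of the path. The calculation gives a reaction energy of 16.6 kcal/mol in electronic energy between the minima at the two ends of the path at B3LYP-D3(BJ)/def2-SVP in the gas phase.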